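Before trusting any number, look at what the drawing itself settles: `C[C:3]#[N+:5][S-:1].CC(C)N(C)[C:8]#[N:7]>>CC(C)N(C)[c:8]1[s:1][n:5][c:3](C)[n:7]1`. A methyl group sits on C3, and C3 is triply bonded to N5, which carries the formal positive charge. S1 sits next to N5, carries the formal negative charge and bears no other group. At the other molecule, C8 is bonded to a nitrogen that carries a methyl group and an isopropyl group, while N7 is the bare end of the cyano group. Partner A is `C[C:3]#[N+:5][S-:1]`, which bears S1, C3 and N5, and partner B is `CC(C)N(C)[C:8]#[N:7]`, which bears N7 and C8. As drawn, from left to right, this step is a 1,3-dipolar cycloaddition of a nitrile sulfide to a nitrile.

What must change? The product is drawn with a five-membered ring. Two bonds form, C3-N7 and S1-C8. C3-N5 and N7-C8 are triple bonds on the left and ring bonds on the right. The drawing leaves the rest open. How far has each new bond come at the saddle point? Which way does charge move? What does it cost to bend each partner, and how high is the barrier?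

To judge the bonds, one convention is needed: the charges are IAO charges and the bond orders are of Wiberg's kind, in the IAO basis, at B3LYP-D3(BJ)/def2-SVP. The optimised saddle point has C3-N7 at 2.07 Å and S1-C8 at 2.81 Å at the transition state. For scale, the finished ring has a C3-N7 distance of 1.37 Å at the product end of the path and an S1-C8 distance of 1.77 Å. Which of the two new bonds has come further? The bond order of S1-C8 at the transition state, 0.19, is smaller than that of C3-N7, 0.27. A bond order is one measure, so what share of the whole change has each bond made? C3-N7 has made 22% of its change in bond order at the transition state, and S1-C8 has made 18% of its change in bond order. C3-N7 and S1-C8 are about equally far along at the transition state. And what of the two triple bonds? The same structure has C3-N5 with a bond order of 2.26 at the transition state and N7-C8 with a bond order of 2.45. Where does this point lie between the two ends? The saddle point is early, and along the path the bonds change in one stage.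

Now to the charges, taking the two ends of S1-C8. The calculation has S1 with a charge of -0.18 e at the reactant end of the path and S1 with a charge of -0.12 e at the transition state. Across the gap there is C8 with a charge of 0.21 e at the reactant end of the path and C8 with a charge of 0.20 e at the transition state.

Energies are the next thing to examine. Energies are given in electronic energy at ωB97M-V/def2-TZVP//B3LYP-D3(BJ)/def2-SVP in the gas phase, unless something else is named, and a barrier is counted from the separated molecules. What is the price of bending the partners into shape? The electronic distortion energy of partner A at B3LYP-D3(BJ)/def2-SVP in the gas phase, 13.6 kcal/mol, is larger than that of partner B, 7.6 kcal/mol. Against those costs stands an electronic interaction energy of -18.2 kcal/mol between the two distorted partners at the transition state at B3LYP-D3(BJ)/def2-SVP in the gas phase. The 13.6 kcal/mol of electronic energy to distort partner A, the 7.6 kcal/mol of electronic energy to distort partner B and the electronic interaction energy of -18.2 kcal/mol between them add up to the barrier of 3.0 kcal/mol in electronic energy above the separated molecules at B3LYP-D3(BJ)/def2-SVP in the gas phase. A sceptic asks next how much hangs on the method. Keeping the structures of the saddle point and of the minima on both sides as B3LYP-D3(BJ)/def2-SVP gave them, the barrier in electronic energy above the separated molecules in the gas phase is 3.0 kcal/mol at B3LYP-D3(BJ)/def2-SVP, 10.5 kcal/mol at B3LYP/6-31G(d), 9.0 kcal/mol at ωB97X-D/6-311+G(d,p), 9.5 kcal/mol at ωB97X-D/def2-TZVP and 6.9 kcal/mol at ωB97M-V/def2-TZVP. And where does the step end? The calculation closes it with a -63.7 kcal/mol reaction energy in electronic energy between the separate, relaxed molecules of the two sides at ωB97M-V/def2-TZVP//B3LYP-D3(BJ)/def2-SVP in the gas phase.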